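`C[C:2](C)=[NH:5].[H]/N=[CH:8]/[CH3:9]`

Start with what sits on the reacting atoms as drawn: C2 carries two methyl groups and a double bond to N5, and N5 carries one hydrogen. In the partner, C8 carries one hydrogen, the methyl carbon C9 and a double bond to an unlabelled nitrogen that has its own hydrogen. The reaction: `C[C:2](C)=[NH:5].[H]/N=[CH:8]/[CH3:9]>>[H]/N=[CH:8]\[NH:5][C:2](C)(C)[CH3:9]`. The steps of one class all share one pattern of changing bonds between the same elements; in this step a carbon-carbon bond forms, a carbon-nitrogen bond forms, a carbon-carbon bond breaks and a carbon-nitrogen double bond becomes a single bond; the members are steps that start from two molecules, taken from a public data set and computed anew. Membership goes by the changing bonds and by which of them share an atom, not by what else the molecules bear; the largest member has 10 non-hydrogen atoms. Both molecules are open-chain imines, with no ring in either. C9 changes partner: C9-C8 breaks and C9-C2 forms, which carries the methyl group from C8 over to C2. N5 takes the place C9 held on C8: N5-C8 forms, and C2-N5 drops to a single bond. At the saddle point C2, N5, C8 and C9 form a ring of four atoms. Two molecules go in and one comes out. New in the product are a tert-butyl group on N5, built from C2, its two old methyl groups and C9, and a carbon-nitrogen single bond from N5 to C8, whose carbon now bears N5, one hydrogen and the imine nitrogen. The geometries come from B3LYP-D3(BJ)/def2-SVP; the barriers, electronic energies in the gas phase, count from the separated molecules. Between B3LYP/def2-SVP and B3LYP-D3(BJ)/def2-SVP this step's barrier moves by -6.9 kcal/mol: from 80.6 kcal/mol to 73.7 kcal/mol. That move has a median of -6.8 kcal/mol in its class (44 steps computed alike) and runs from -8.2 kcal/mol to -5.1 kcal/mol in eight of ten: this step lies inside that span. Take the barrier at B3LYP/def2-SVP of a next step computed alike and add the median of its class; the barrier at B3LYP-D3(BJ)/def2-SVP should lie within 1.7 kcal/mol of that: the sum lay that near in eight of ten or more of the steps counted. This step itself: 80.6 kcal/mol at B3LYP/def2-SVP against 73.7 kcal/mol at B3LYP-D3(BJ)/def2-SVP, 6.9 kcal/mol apart; with the median added 73.8 kcal/mol, 0.1 kcal/mol apart: within the allowance. This step belongs to the 44 steps counted.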